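`CC(=O)c1ccc([C:3](=[O:5])/[CH:7]=[C:2](/C)[O:1][CH:8]=O)cc1`

O5-C8 forms and O1-C8 breaks: these are the two bonds to be made and broken, and between them the formyl carbon C8 passes from O1 to O5. The reactant is `CC(=O)c1ccc([C:3](=[O:5])/[CH:7]=[C:2](/C)[O:1][CH:8]=O)cc1`, the formate ester of an enol. Its oxygen O1 is bonded to C8 on one side and to C2 on the other. C2 carries a methyl group and is doubly bonded to C7, a carbon with one hydrogen. C7 is joined to C3, a ketone carbon that holds O5 as its carbonyl oxygen and is attached directly to a benzene ring. That ring carries an acetyl group in the para position to C3. O1 and O5 stand at the two ends of a chain of three carbons, C2, C7 and C3.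

Along that chain the bonding is rewritten in the same step. C3-C7 rises to a double bond and C2-O1 rises to a double bond; O5-C3 drops to a single bond and C7-C2 drops to a single bond. The product is `CC(=O)c1ccc(/[C:3]([O:5][CH:8]=O)=[CH:7]/[C:2](C)=[O:1])cc1`. In it the formyl group, with its hydrogen and its doubly bonded oxygen as they were, stands on O5, which links it to C3. C3 keeps the benzene ring, and C7 still carries its hydrogen. C2 keeps its methyl group and is now a ketone carbon with O1 as its carbonyl oxygen, so C2, O1 and the methyl group make up an acetyl group on C7. The acetyl group on the ring is the same in both structures, and none of its bonds changes. The enol ester stands at the methyl end of the chain in the reactant and at the aryl end in the product.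

This reaction's class has a card, which rests on 35 reactions of our own computing; each is, as drawn, a 1,5-shift of an acyl group between the two oxygens of an enol ester of a 1,3-dicarbonyl compound, and has a path that joins its two ends; all of them start from an enol formate, acetate or other ester formed at the acetyl group of a 1,3-diketone, or an enol acetate formed at the formyl group of a 3-oxoaldehyde, and have 14 to 23 non-hydrogen atoms in all; this reaction, of which the same holds, is not among them. Energies are electronic energies at ωB97M-V/def2-TZVP//B3LYP-D3(BJ)/def2-SVP in the gas phase; a barrier counts from the minimum at the reactant end of the path. Eight of ten barriers of the card lie between 12.4 kcal/mol and 16.6 kcal/mol; the median, 14.5 kcal/mol, is the estimate for this reaction. How far such an estimate carries, the members show: left out in turn and given the median of the others, they are missed by 1.1 kcal/mol on the mean; for 77% of them the estimate lies within two kcal/mol. This reaction's barrier from the calculation itself is 11.6 kcal/mol. Against the card's middle eight tenths this barrier lies under the span's lower end. The estimate came out 2.9 kcal/mol too high, a miss larger than the card's mean error of 1.1 kcal/mol. At the saddle point, for O5-C8 the card's middle eight tenths run from 1.67 Å to 1.78 Å; the median of all, 1.75 Å, is the estimate; the calculated length, 1.67 Å, lies 0.08 Å from it; for O1-C8 the card's middle eight tenths run from 1.68 Å to 1.80 Å; the median of all, 1.76 Å, is the estimate; the calculated length, 1.68 Å, lies 0.08 Å from it. By how far its bonds have changed, this is a central transition state.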